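`Fc1ccccc1[C:7]#[N+:6][S-:8].CS[C:4]#[CH:1]`

Two substituents sit next to the reacting atoms in this step: an ortho-fluorophenyl ring on C7 of one molecule and a methylsulfanyl group on C4 of the other, in the reaction as drawn: `Fc1ccccc1[C:7]#[N+:6][S-:8].CS[C:4]#[CH:1]>>CS[c:4]1[c:7](-c2ccccc2F)[n:6][s:8][cH:1]1`. The step drawn here, read from left to right, is a 1,3-dipolar cycloaddition of a nitrile sulfide to an alkyne.

The first molecule, `Fc1ccccc1[C:7]#[N+:6][S-:8]`, has a chain of three atoms, C7, N6 and S8, at the heart of its structure. C7 is joined to N6 by a triple bond, N6 carries the formal positive charge, and S8, at the end of the chain, carries the formal negative charge. The chain has one substituent, the aryl ring on C7, and the fluorine of that ring stands on the carbon adjacent to the ring carbon bonded to C7. The second molecule, `[CH:1]#[C:4]SC`, is a terminal alkyne with a triple bond between C4 and C1. C1 bears one hydrogen, while C4 bears the sulfur of the methylsulfanyl group, and that sulfur carries the methyl group.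

Two bonds form in this step. C7-C4 joins the nitrile carbon to the substituted alkyne carbon, and S8-C1 joins the terminal sulfur to the alkyne carbon that bears the hydrogen. C7-N6 and C4-C1, both triple bonds as drawn in the reactants, become bonds of a ring. The product, `CS[c:4]1[cH:1][s:8][n:6][c:7]1-c1ccccc1F`, is a neutral isothiazole, with a new five-membered ring made up of C7, N6, S8, C1 and C4; in it C7 bears the aryl ring, C4 the methylsulfanyl group and C1 the hydrogen.

Counted from the separated molecules: electronic energies, gas phase, geometries from B3LYP-D3(BJ)/def2-SVP throughout. This step's barrier reads 11.2 kcal/mol at M06-2X/def2-TZVP and 8.9 kcal/mol at ωB97M-V/def2-TZVP, a move by -2.3 kcal/mol. In its class, 298 steps computed alike, the same change comes to -1.8 kcal/mol in the median and to between -2.5 kcal/mol and -1.2 kcal/mol in eight of ten: this step lies inside that span. The barrier at M06-2X/def2-TZVP with the class's median added came within 0.7 kcal/mol of the barrier at ωB97M-V/def2-TZVP in eight of ten or more of these steps: allow for as much on a next step of the class. Held against this step: the sum, 9.4 kcal/mol, lies 0.5 kcal/mol from the barrier at ωB97M-V/def2-TZVP, 8.9 kcal/mol: inside the allowance.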